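A: Bonds to make and break in `FC(F)(F)/[N:1]=[CH:9]/[CH:8]=[N+:4]=[N-:2]>>FC(F)(F)[n:1]1[n:2][n:4][cH:8][cH:9]1`: one to make, N1-N2, and none to break outright.

B: Walk me along the reactant. What is bonded to what?

A: N1 carries the trifluoromethyl group and stands double-bonded to C9. C9 holds one hydrogen and a single bond to C8. C8 holds one hydrogen and belongs to the diazo group, with N4 in the middle and N2 at the end.

B: Where are the formal charges?

A: N4 is drawn with the plus and N2 with the minus. The chain of heavy atoms runs N1, C9, C8, N4, N2, so joining its two end atoms closes a ring.

B: And what becomes of the double bonds once that ring stands?

A: N1-C9 and C8-N4 each drop to a single bond, and C9-C8 rises to a double bond. In the product N1 is bonded to C9, N2 and the carbon of the trifluoromethyl group, and N2 remains bonded to N4.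

B: Does anything leave, or move to another atom?

A: Reactant and product are isomers. The trifluoromethyl group remains on N1, and C8 and C9 each keep their hydrogen. The product is drawn with no formal charges.

B: How many atoms does the ring of the product have?

A: Five, all from the chain: three nitrogens and two carbons.

B: Good, that is the drawn picture. What does it cost to cross the saddle point between these two minima?

A: Each number in a solvent rests on single points at the gas-phase geometries, in electronic energy at B3LYP-D3(BJ)/def2-SVP, and is set against the gas phase; the barrier is counted from the minimum at the reactant end of the path; up to 0.5 kcal/mol counts as about the same.

B: For this ring closure the calculation has a barrier of 10.4 kcal/mol in the gas phase.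

A: The conductor-like model raises the barrier by 1.9 kcal/mol in acetonitrile and raises it by 1.1 kcal/mol in toluene.

B: SMD raises the barrier by 1.3 kcal/mol in acetonitrile and raises it by 0.2 kcal/mol in toluene: the second counts as about the same as in the gas phase.

A: For toluene SMD leaves the barrier 0.9 kcal/mol below the conductor-like model's, the larger of the two gaps between the models.

B: By charge is meant the IAO charge.

A: The labelled atoms are N1, N2, N4, C8 and C9, the ring atoms of the product as drawn; at them N1-N2 is the new bond, N1-C9 and C8-N4 each drop to a single bond and C9-C8 rises to a double bond.

B: The labelled atoms bear 0.35 e less charge, whatever its sign, at the transition state than at the reactant end of the path. Of every 100 steps computed alike whose labelled atoms bear over 0.10 e less charge, signs aside, at the transition state, acetonitrile in the conductor-like model lowers the barrier in 31, leaves it about the same in 36 and raises it in 33: this step is one of the 33 with the higher barrier; in SMD acetonitrile raises this step's barrier.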